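The bonds at stake in `N#Cc1ccc(N2C[C:4](=[O+:2][O-:9])C2)cc1>>N#Cc1ccc(N2C[C:4]3(C2)[O:2][O:9]3)cc1` are C4-O9, which forms, and C4-O2, which drops to a single bond. As drawn, from left to right, this step is a closure of a carbonyl oxide to a dioxirane. On the left, O2 carries a positive formal charge and O9 a negative one, and the two oxygens hang from C4 as a short chain; on the right, both formal charges are gone. The right-hand structure has a three-membered ring of one carbon and two oxygens, and that carbon also belongs to the four-membered ring that holds the nitrogen. The benzene ring with its cyano group stays on that nitrogen on both sides.

How high is the barrier to this closure? And which number does that word mean, when one saddle point can be quoted in several kinds of energy and from different zeros? A convention has to come in at this point: unless something else is named, an energy here is an electronic energy at ωB97M-V/def2-TZVP on geometries from B3LYP-D3(BJ)/def2-SVP in the gas phase and a barrier is counted from the reactant at its lowest located minimum. On that footing the closure has a barrier of 16.0 kcal/mol at ωB97M-V/def2-TZVP//B3LYP-D3(BJ)/def2-SVP in the gas phase, in electronic energy, above the reactant at its lowest located minimum.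

What happens along the series of energy kinds? With zero-point energy in the count, the step has a barrier of 14.9 kcal/mol at ωB97M-V/def2-TZVP//B3LYP-D3(BJ)/def2-SVP in the gas phase, in electronic energy with zero-point energy, above the reactant at its lowest located minimum. Enthalpy comes next, where the closure shows a barrier of 14.7 kcal/mol at ωB97M-V/def2-TZVP//B3LYP-D3(BJ)/def2-SVP in the gas phase, in enthalpy, above the reactant at its lowest located minimum. Going from electronic energy to enthalpy at B3LYP-D3(BJ)/def2-SVP in the gas phase lowers the barrier, counted from the reactant at its lowest located minimum, by 1.3 kcal/mol. The free energy follows, and its harmonic form gives a barrier of 15.3 kcal/mol at ωB97M-V/def2-TZVP//B3LYP-D3(BJ)/def2-SVP in the gas phase, in free energy (harmonic, 1 atm), above the reactant at its lowest located minimum. Going from electronic energy to free energy (harmonic, 1 atm) at B3LYP-D3(BJ)/def2-SVP in the gas phase moves the barrier, counted from the reactant at its lowest located minimum, by 0.7 kcal/mol: the two values count as about the same. What does the treatment of the low modes do to this number? Treating them after Grimme yields a barrier of 15.2 kcal/mol at ωB97M-V/def2-TZVP//B3LYP-D3(BJ)/def2-SVP in the gas phase, in free energy (low modes after Grimme, 1 atm), above the reactant at its lowest located minimum.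

The standard state of a free energy names the reference concentration of a dissolved species to which that free energy is referred. On the concentration scale, the harmonic treatment gives a barrier of 15.3 kcal/mol at ωB97M-V/def2-TZVP//B3LYP-D3(BJ)/def2-SVP in the gas phase, in free energy (harmonic, 1 M), above the reactant at its lowest located minimum. The treatment after Grimme, on the same scale, gives a barrier of 15.2 kcal/mol at ωB97M-V/def2-TZVP//B3LYP-D3(BJ)/def2-SVP in the gas phase, in free energy (low modes after Grimme, 1 M), above the reactant at its lowest located minimum.

From where is the barrier counted? The left side of the reaction holds one molecule. The minimum at the reactant end of the path is a starting point of its own, and from it the closure has a barrier of 16.0 kcal/mol at ωB97M-V/def2-TZVP//B3LYP-D3(BJ)/def2-SVP in the gas phase, in electronic energy, above the minimum at the reactant end of the path.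

Where does the step lead? The closure shows a -25.5 kcal/mol reaction energy at B3LYP-D3(BJ)/def2-SVP in the gas phase, in electronic energy, between the minima at the two ends of the path. The path ends with a -29.2 kcal/mol reaction energy at ωB97M-V/def2-TZVP//B3LYP-D3(BJ)/def2-SVP in the gas phase, in electronic energy, between the minima at the two ends of the path.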